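`C[NH:9]/[C:8](O)=[N:6]\[CH2:1]C`

The drawn structure centres on one carbon. C8 carries a hydroxyl group and two nitrogens, N6 by a double bond and N9 by a single bond. N6 bears the ethyl group through its methylene carbon C1, and N9 bears a methyl group and a hydrogen. The step reads `C[NH:9]/[C:8](O)=[N:6]\[CH2:1]C>>C[NH:9][CH2:1]C.O[C:8]#[N:6]`. The ethyl group changes nitrogen. C1-N9 forms, while C1-N6 and N9-C8 break. C8 keeps its hydroxyl group and N6, the pair drawn with a triple bond in the second product.

The saddle point and the minima on both sides were optimised at B3LYP-D3(BJ)/def2-SVP. At the saddle point, C1, N6, C8 and N9 form a ring of four atoms. The other levels considered here, B3LYP/def2-SVP, M06-2X/def2-TZVP and ωB97M-V/def2-TZVP, are single points on those structures. How high does this saddle point stand above the reactant end of the path, and how far does that figure differ from level to level? What does the energy between the two ends of the path come to at each of them?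

What follows is electronic energy at B3LYP-D3(BJ)/def2-SVP in the gas phase wherever nothing else is named, with each barrier counted from the minimum at the reactant end of the path. The dispersion term comes first. At B3LYP-D3(BJ)/def2-SVP, in electronic energy, the D3(BJ) dispersion term moves the barrier, counted from the minimum at the reactant end of the path, by 1.0 kcal/mol, which counts as about the same. Two further single points remain. Going from B3LYP-D3(BJ)/def2-SVP to M06-2X/def2-TZVP//B3LYP-D3(BJ)/def2-SVP, in electronic energy in the gas phase, raises the barrier, counted from the minimum at the reactant end of the path, by 4.0 kcal/mol. For the remaining one, going from B3LYP-D3(BJ)/def2-SVP to ωB97M-V/def2-TZVP//B3LYP-D3(BJ)/def2-SVP, in electronic energy in the gas phase, raises the barrier, counted from the minimum at the reactant end of the path, by 1.8 kcal/mol.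

The barriers themselves can now be set out, in the same order of levels. With the saddle point and the minima on both sides kept as optimised at B3LYP-D3(BJ)/def2-SVP, the barrier in electronic energy above the minimum at the reactant end of the path in the gas phase comes to 91.5 kcal/mol at B3LYP-D3(BJ)/def2-SVP, 92.5 kcal/mol at B3LYP/def2-SVP, 95.5 kcal/mol at M06-2X/def2-TZVP and 93.3 kcal/mol at ωB97M-V/def2-TZVP.

The other end of the path remains, where C1 sits on N9 and one molecule has become two. The calculation gives a reaction energy in electronic energy between the minima at the two ends of the path at B3LYP-D3(BJ)/def2-SVP in the gas phase that comes to 31.9 kcal/mol. Beside it stands a reaction energy in electronic energy between the minima at the two ends of the path at B3LYP/def2-SVP//B3LYP-D3(BJ)/def2-SVP in the gas phase that comes to 31.0 kcal/mol. Next comes a reaction energy in electronic energy between the minima at the two ends of the path at M06-2X/def2-TZVP//B3LYP-D3(BJ)/def2-SVP in the gas phase that comes to 28.6 kcal/mol, and the series closes with a reaction energy in electronic energy between the minima at the two ends of the path at ωB97M-V/def2-TZVP//B3LYP-D3(BJ)/def2-SVP in the gas phase that comes to 29.2 kcal/mol.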